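The question is how high the barrier is for the step `[c:7]1(cccc[nH:10]1)=[O:1].C(C)(O[C@@:11]([NH+:8]1[C@@H](c2c([C@H]1c1ccccc1)cccc2)c1ccccc1)([O-:5])Oc1ccccc1)(C)C>>c1ccccc1O[C@@:11]([N:8]1[C@@H](c2c([C@H]1c1ccccc1)cccc2)c1ccccc1)(OC(C)(C)C)[OH:5].c1[c:7]([n:10]ccc1)[OH:1]`, and how long N8-H8 and N10-H10 are at the transition state.

The forecaster could see the structures and the list of bonds that change; it could see no computed energy and no computed length.

As drawn, the step is a proton relay via 2-pyridone that turns a zwitterionic tetrahedral adduct into the neutral one.

In the pyridone, N10 bears H10 and C7 bears O1 as a carbonyl oxygen. In the substrate, C11 bears a tert-butoxy group, a phenoxy group, O5 and N8. O5 has a negative formal charge, while N8 has a positive one and bears H8. N8 is a member of a five-membered ring fused to a benzene ring, and each of its two ring carbons bears a phenyl group. The new bonds are O5-H10 and H8-O1; the bonds that break are N8-H8 and N10-H10. In the products, O5 bears the former H10, O1 bears the former H8, and neither N8 nor O5 has a formal charge.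

The forecaster reasoned that the charges on O5 and N8 would be poorly stabilised in the gas phase. It expected their neutralisation to give a strong driving force. It mistook the pyridine tautomer, which on its own in the gas phase is slightly more stable than the pyridone, for the less favoured one, and expected the supposed cost of forming it to offset that driving force only in part. The forecaster expected little heavy-atom reorganisation in a relay of this shape. The forecaster argued that zero-point loss in the two stretching modes should reduce the barrier further in free energy. The forecaster judged O5 the strongest base present and the ring nitrogen fairly acidic, so it expected N10-H10 to be strongly stretched at the transition state. The forecaster argued that O1 would become a good base only once N10 had lost its proton, so it expected N8-H8 to be stretched less.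

Behind both energies and geometries stands OrbMol v2, which is a neural network potential.

Numbers mean gas-phase free energy (298 K, 1 atm, low modes treated after Grimme), measured from the reactant-side minimum; at the reactant end the molecules lie together as a single complex.

The calculation gives a -2.2 kcal/mol reaction energy, between the path's two minima, with the products together as one complex. The step has a 2.3 kcal/mol barrier. The blind guess of 3.0 kcal/mol for the barrier turned out 0.7 kcal/mol too high. The start is one located arrangement of the partners, in one conformer, which need not be the lowest.

Now the geometry, with the new bonds as the next question. On O5, the saddle point has O5-H10 measuring 1.13 Å at the saddle, and the product has an O5-H10 length of 1.00 Å at the path's end. On O1, the saddle point has H8-O1 of length 1.43 Å in the transition structure, and the product has H8-O1 at 1.00 Å at the end of the path. H8-O1 at the transition state, 1.43 Å, is longer than O5-H10, 1.13 Å.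

The Wiberg bond orders were taken from GFN2-xTB. For the new bonds, the saddle point shows an O5-H10 bond order of 0.53 at the saddle and an H8-O1 bond order of 0.23. For the bonds that break, it shows an N8-H8 bond order of 0.65 and an N10-H10 bond order of 0.33. Between heavy atoms, it shows a C11-O5 bond order of 1.12 and an O1-C7 bond order of 1.37.

The lengths of the breaking bonds answer the remaining part of the question. On N8, the reactant has N8-H8 measuring 1.05 Å in the path's first minimum, and the saddle point has N8-H8 of length 1.13 Å in the transition state. The guess of 1.18 Å for N8-H8 proved 0.05 Å too long. On N10, the reactant has N10-H10 measuring 1.05 Å at the path's reactant end, and the saddle point has N10-H10 measuring 1.38 Å in the transition structure. The forecast of 1.30 Å for N10-H10 was 0.08 Å too short. The potential aims to copy ωB97M-V/def2-TZVPD. To match DFT on like steps, the energy of the saddle point was lowered by three tenths of a kcal/mol.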